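Put the two dienes side by side, `[CH2:3]=[CH:1]/[CH:4]=[CH:9]/SC` and `[CH2:3]=[CH:1]/[CH:4]=[CH:9]/OC`, and what do you find? One change: the group on C9 is methylthio in the one and methoxy in the other, a sulfur in the place of an oxygen. The partner, `C/C=C/C#N`, is the same in both reactions. Where does the change sit? Follow the labels through the methylthio reaction, `CS/[CH:9]=[CH:4]/[CH:1]=[CH2:3].C/[CH:5]=[CH:8]/C#N>>CS[C@H:9]1[CH:4]=[CH:1][CH2:3][C@H:8](C#N)[C@H:5]1C`. C9-C5 forms at one end of the diene and C3-C8 forms at the other, and a six-membered ring closes. You can see that the group stands directly on an atom that gains a bond, C9.

Two questions are open now. What does this swap do to the barrier? And what does it do to the new bond at C9 and to its companion at C3?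

Take the barrier. Barriers are counted from the separated molecules; unless something else is named they are given in electronic energy, in the gas phase, at ωB97M-V/def2-TZVP//B3LYP-D3(BJ)/def2-SVP. In the calculation, from the methoxy member to the methylthio member the barrier in electronic energy above the separated molecules at ωB97M-V/def2-TZVP//B3LYP-D3(BJ)/def2-SVP in the gas phase goes down by 1.9 kcal/mol, from 21.8 kcal/mol to 19.9 kcal/mol.

Now go to the transition states. In both members the reacting atoms form a ring of six atoms there, exo in shape. Begin at the atom that carries the group: its new bond is C9-C5, and C3-C8 is the other one. How long are they? C9-C5 at the transition state of the methylthio member, 2.19 Å, is shorter than C3-C8, 2.27 Å, and C3-C8 at the transition state of the methoxy member, 2.28 Å, is longer than C9-C5, 2.18 Å.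

You need one definition before you ask how each bond has progressed: by bond order is meant the Wiberg bond order in the IAO basis, at B3LYP-D3(BJ)/def2-SVP. Set the two members side by side, and the two members are about the same in the C3-C8 distance, the C9-C5 distance, the share of its change in bond order that C3-C8 has made and the share of its change in bond order that C9-C5 has made, all at the transition state. Inside the methylthio member, how do the two new bonds stand against each other? At the transition state of the methylthio member, C9-C5 and C3-C8 are about equally far along. And where on the path do these saddle points lie? On the computed path, the transition state is early in both members.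

Where does the step end, once the rings of `CS[C@H]1C=CC[C@H](C#N)[C@H]1C` and `CO[C@@H]1C=CC[C@@H](C#N)[C@@H]1C` are closed? The calculation finds that the reaction energy in electronic energy between the separate, relaxed molecules of the two sides at ωB97M-V/def2-TZVP//B3LYP-D3(BJ)/def2-SVP in the gas phase for the methylthio member, -42.6 kcal/mol, is lower than that for the methoxy member, -40.9 kcal/mol.

Weigh for yourself how far the effect on the barrier hangs on the method: computed once more, the barrier in electronic energy above the separated molecules at B3LYP-D3(BJ)/def2-SVP in the gas phase for the methoxy member, 16.0 kcal/mol, is higher than that for the methylthio member, 13.8 kcal/mol.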